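`N#C[C:8]([C:4]1=[C:3]([CH3:7])CCC1)=[O:1]>>N#C/[C:8](=[C:4]1\CCC[C:3]1=[CH2:7])[OH:1]`

`CC(C)[C:8]([C:4]1=[C:3]([CH3:7])CCC1)=[O:1]>>CC(C)/[C:8](=[C:4]1\CCC[C:3]1=[CH2:7])[OH:1]`

Read from left to right, both reactions drawn here are of one class: each is a [1,5] sigmatropic shift of hydrogen from a methyl group, cis to the carbonyl group, to the oxygen of an enone or enal, giving a dienol.

The same five-membered carbon ring stands in the cyano member and in the isopropyl member, with one double bond and three methylene groups. That ring double bond is C3-C4. C3 carries a methyl group, whose carbon is C7 and one of whose three hydrogens is H7. C4 carries the carbonyl carbon C8, and the carbonyl oxygen is O1. In both reactions H7-O1 forms and H7-C7 breaks. In the same step C7-C3 rises to a double bond, C3-C4 drops to a single bond, C4-C8 rises to a double bond and C8-O1 drops to a single bond. The one group that is changed stands on C8: a cyano group in the cyano member, an isopropyl group in the isopropyl member. C8 forms and breaks no bond as drawn, although two of its bonds change order, and it is directly bonded to O1, the atom that gains H7. The bonds within each group are drawn alike on both sides. Each product is a dienol in which the ring carries a methylene end, C7, on C3. C8 stands on C4 by a double bond and bears the hydroxyl group on O1 beside the cyano or isopropyl group.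

A barrier means, for both members, the height above the reactant at its lowest located minimum; gaps of 1.0 kcal/mol or less are left uncalled; both levels use one set of geometries, optimised at B3LYP-D3(BJ)/def2-SVP; the barriers are given in electronic energy, in the gas phase.

At B3LYP-D3(BJ)/def2-SVP, the cyano member has a barrier of 28.1 kcal/mol and the isopropyl member one of 29.2 kcal/mol: the cyano member has the lower barrier, by 1.1 kcal/mol.

For the cyano member the barrier at ωB97M-V/def2-TZVP is 30.9 kcal/mol, for the isopropyl member it is 32.3 kcal/mol; the cyano member's is the lower by 1.4 kcal/mol.

The change from B3LYP-D3(BJ)/def2-SVP to ωB97M-V/def2-TZVP moves the cyano member's barrier by +2.8 kcal/mol and the isopropyl member's by +3.1 kcal/mol; with its sign, as the isopropyl member's barrier less the cyano member's, the gap reads +1.1 kcal/mol and then +1.4 kcal/mol: a move of 0.3 kcal/mol.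

Among 93 counted pairs that 86 reactions of the class form, a single barrier moves by a median of 2.8 kcal/mol, the gap of a pair by a median of 0.3 kcal/mol, signs left aside; eight of ten gaps stay within 0.7 kcal/mol; the order that is called at B3LYP-D3(BJ)/def2-SVP, in 36 pairs, stands at ωB97M-V/def2-TZVP in 29, is turned round in none and is too close to call in 7; this pair is among those counted.

Turning to a further pair of the class, the gap at ωB97M-V/def2-TZVP is usually found within 0.7 kcal/mol of the gap at B3LYP-D3(BJ)/def2-SVP; the barriers themselves move at least twice as far: 2.8 kcal/mol in the median against 0.3 kcal/mol; the 0.7 kcal/mol comes from the spread of the gaps' moves and says nothing of the error of either level.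

This pair's own move of the gap, 0.3 kcal/mol, lies within the 0.7 kcal/mol that covers eight cases of ten; the cyano member has the lower barrier at B3LYP-D3(BJ)/def2-SVP and at ωB97M-V/def2-TZVP alike: the order holds.

How often such an estimate holds was counted on some computed cases of the class; for further cases it may hold less often.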